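`COC(=O)[C:4]1=[C:7](F)[C@H:6]2O[C@@H:8]1[CH:9]=[CH:3]2`

What has to happen to the bonds C6-C7 and C8-C4 in `COC(=O)[C:4]1=[C:7](F)[C@H:6]2O[C@@H:8]1[CH:9]=[CH:3]2>>COC(=O)[C:4]#[C:7]F.o1[cH:6][cH:3][cH:9][cH:8]1`, and what barrier does the calculation give for that change? As drawn, from left to right, this step is a retro-Diels-Alder loss of an alkyne from a 7-oxanorbornadiene to a furan. The two bonds to be broken are C6-C7 and C8-C4, both single bonds from a bridgehead carbon to an alkene carbon. No bond forms between atoms that start apart: everything made in this step is added order in bonds that are already there. The reactant is bicyclic. The carbons C4, C7, C6, C3, C9 and C8 make up a six-membered ring, and one oxygen bridges C6 and C8. That bridge divides the skeleton into two five-membered rings, one running through C7 and C4, the other through C3 and C9. The bridgeheads C6 and C8 each carry one hydrogen. The reactant holds two carbon-carbon double bonds, C4-C7 and C3-C9. C3 and C9 each bear one hydrogen, C4 bears the methyl ester group and C7 bears fluorine. C6-C7 therefore runs to the carbon with fluorine, and C8-C4 to the carbon with the ester group. Both breaking bonds lie in the six-membered ring, and the oxygen keeps its two bonds, to C6 and to C8. C3-C9 drops to a single bond, C6-C3 rises to a double bond, C9-C8 rises to a double bond, and C4-C7 rises to a triple bond. The one molecule leaves as two: a furan ring in which the oxygen links C6 and C8, and an alkyne with the ester group on C4 and fluorine on C7. Gas phase, electronic energies, barriers from the reactant at its lowest located minimum; the geometries come from B3LYP-D3(BJ)/def2-SVP. At M06-2X/def2-TZVP this step's barrier is 46.9 kcal/mol, at ωB97M-V/def2-TZVP 51.2 kcal/mol: a move by +4.3 kcal/mol. That move has a median of +3.8 kcal/mol in its class (193 steps computed alike) and runs from +3.3 kcal/mol to +4.4 kcal/mol in eight of ten: this step lies inside that span. For a next step of this class computed alike: add the class's median to the barrier at M06-2X/def2-TZVP and allow for 0.6 kcal/mol: in eight of ten or more of these steps the sum lay that near the barrier at ωB97M-V/def2-TZVP. For this step the sum is 50.7 kcal/mol and the barrier at ωB97M-V/def2-TZVP 51.2 kcal/mol: 0.5 kcal/mol apart, within the allowance; with nothing added the two barriers lie 4.3 kcal/mol apart; this step is itself among the 193 steps counted.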